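`N#CC/[CH:9]=[S+:1]/[O-:6].C[C:3]#[C:7]c1ccoc1`

If you swap the cyanomethyl group on C9 for a cyclopropyl group, what happens to the barrier of this addition and to the two bonds it makes? Here is the cyanomethyl reaction: `N#CC/[CH:9]=[S+:1]/[O-:6].C[C:3]#[C:7]c1ccoc1>>C[C:3]1=[C:7](c2ccoc2)[O:6][S:1][C@H:9]1CC#N`. The cyclopropyl member starts from `[O-]/[S+]=C/C1CC1` and meets the same alkyne, `CC#Cc1ccoc1`.

Read the first molecule with me. C9 is double-bonded to S1, and S1 carries O6, with a formal plus on sulfur and a formal minus on oxygen. In the alkyne, C3 bears a methyl group and C7 bears the furan ring. What has to happen? C9-C3 forms, O6-C7 forms, C3-C7 drops from a triple to a double bond, and C9-S1 drops to a single bond, giving a ring of five atoms: C9, S1, O6, C7 and C3.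

Now, where is the change? The varied group sits directly on C9, an atom that gains a bond. That leaves you with two questions. Does the swap touch only C9-C3, the new bond at its own carbon? And does it reach O6-C7, at the other side of the ring?

You need one convention in hand first. Unless something else is named, an energy here is an electronic energy at ωB97M-V/def2-TZVP on geometries from B3LYP-D3(BJ)/def2-SVP in the gas phase, and a barrier is counted from the separated molecules. How high, then, is the barrier for each group? From the cyanomethyl member to the cyclopropyl member the barrier in electronic energy above the separated molecules at ωB97M-V/def2-TZVP//B3LYP-D3(BJ)/def2-SVP in the gas phase goes up by 1.6 kcal/mol, from 22.4 kcal/mol to 24.0 kcal/mol.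

Let us open up the two transition states. The bond orders are of Wiberg's kind, in the IAO basis, at B3LYP-D3(BJ)/def2-SVP. Where on the path do they stand? The transition state is early in both members.

Look at the distances of the two new bonds. The optimised cyanomethyl structure has 2.19 Å for C9-C3 and 2.28 Å for O6-C7 at the transition state of the cyanomethyl member. In the cyclopropyl structure you read 2.21 Å for C9-C3 and 2.22 Å for O6-C7 at the transition state of the cyclopropyl member.

What has the swap done at C9, and to the progress of each new bond? The two members are about the same in the C9-C3 distance, the share of its change in bond order that C9-C3 has made and the share of its change in bond order that O6-C7 has made, all at the transition state.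

Turn now to the oxygen side of the ring. Does the distance differ there? In the calculation, O6-C7 at the transition state of the cyanomethyl member, 2.28 Å, is longer than that bond at the transition state of the cyclopropyl member, 2.22 Å.

Where does the step end, once the ring is closed? The reaction energy in electronic energy between the separate, relaxed molecules of the two sides at ωB97M-V/def2-TZVP//B3LYP-D3(BJ)/def2-SVP in the gas phase for the cyclopropyl member, -49.9 kcal/mol, is higher than that for the cyanomethyl member, -54.1 kcal/mol.

Finally, take one more look at the two barriers. The barrier in electronic energy above the separated molecules at B3LYP-D3(BJ)/def2-SVP in the gas phase for the cyanomethyl member, 12.2 kcal/mol, is lower than that for the cyclopropyl member, 14.0 kcal/mol.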